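`N/[CH:4]=[CH:6]\[CH:2]=[CH2:5].N[CH:1]=O`

Let us start with the bonds, because you can read them straight off the two structures. C5-H1 forms, C4-C1 forms, and C1-H1 breaks. Those are the changes you can name from the drawing of `N/[CH:4]=[CH:6]\[CH:2]=[CH2:5]` and `N[CH:1]=O` beside the product `N[C:1](=O)[CH:4](N)/[CH:6]=[CH:2]\[CH3:5]`.

What is going on in the carbon chain meanwhile? C4-C6 drops to a single bond. C6-C2 rises to a double bond. C5-C2 drops to a single bond. You see the pattern of the drawing: the formyl hydrogen H1 of the amide ends up on the chain end C5, the carbonyl carbon C1 ends up on C4, the carbon that carries the amino group, and the remaining double bond sits in the middle of the chain.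

Which atoms take part at the saddle point? Count them with me: C1, H1, C5, C2, C6, C4. At the transition state the reacting atoms form a ring of six atoms.

Now the question you really care about: how high is the barrier? And a second question goes with it: how far does the number differ when the level of theory is changed while the structures are kept? Before any energy, fix the convention: what follows is electronic energy at B3LYP-D3(BJ)/def2-SVP in the gas phase wherever nothing else is named, with each barrier counted from the separated molecules.

For the geometry's own level, the calculation finds a 33.7 kcal/mol barrier in electronic energy above the separated molecules at B3LYP-D3(BJ)/def2-SVP in the gas phase.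

Now go through the other levels one by one. Begin with the level that has the same basis set, where the single points give a 40.3 kcal/mol barrier in electronic energy above the separated molecules at B3LYP/def2-SVP//B3LYP-D3(BJ)/def2-SVP in the gas phase. What is the shift? Here in electronic energy in the gas phase, the change from B3LYP-D3(BJ)/def2-SVP to B3LYP/def2-SVP//B3LYP-D3(BJ)/def2-SVP raises the barrier, counted from the separated molecules, by 6.6 kcal/mol.

Next, turn to the levels with the other basis set. One of them yields a 41.8 kcal/mol barrier in electronic energy above the separated molecules at M06-2X/def2-TZVP//B3LYP-D3(BJ)/def2-SVP in the gas phase. Set against the starting number, in electronic energy in the gas phase, the change from B3LYP-D3(BJ)/def2-SVP to M06-2X/def2-TZVP//B3LYP-D3(BJ)/def2-SVP raises the barrier, counted from the separated molecules, by 8.1 kcal/mol.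

One level remains, and for it the computed result is a 42.3 kcal/mol barrier in electronic energy above the separated molecules at ωB97M-V/def2-TZVP//B3LYP-D3(BJ)/def2-SVP in the gas phase. And its shift? You can note that in electronic energy in the gas phase, the change from B3LYP-D3(BJ)/def2-SVP to ωB97M-V/def2-TZVP//B3LYP-D3(BJ)/def2-SVP raises the barrier, counted from the separated molecules, by 8.6 kcal/mol.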